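`Cn1c(=O)[c:5]([c:8](N)n(c1=O)-c1ccccc1)[NH:4][C:1](=[O:3])[C@@:6]1(CCc2c(c(c(c(C)c2[O:7]1)C)O)C)C`

The part that moves here is the amide link C1-N4, which joins a chroman ring, at its quaternary carbon C6, to a uracil ring, at C5.

`Cn1c(=O)[c:5]([c:8](N)n(c1=O)-c1ccccc1)[NH:4][C:1](=[O:3])[C@@:6]1(CCc2c(c(c(c(C)c2[O:7]1)C)O)C)C`

The motion is a turn around the carbon-nitrogen bond in an N-aryl amide. On the carbonyl side, C1 holds O3 and C6, and C6 also carries a methyl group and the ring oxygen O7. On the other side, N4 holds H4 and C5, and the neighbouring ring carbon C8 bears an amino group. A phenyl ring and a methyl group sit on the uracil nitrogens, well away from the axis. Both geometries and energies stem from a neural network potential, OrbMol v2.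

The forecaster had the drawing, the kind of step and a note on the starting form, and no number. It took C1-N4 for a secondary amide link whose partial double bond had to break at the saddle, as the nitrogen lone pair left the carbonyl system and N4 pyramidalised. Reading the start as the favoured form, it saw the climb as one from the low side. It judged that an aryl on nitrogen normally lowers such a barrier, yet this electron-poor uracil, crowded by the amino group at C8 and a ring carbonyl, was probably twisted and only partly conjugated. It counted contacts that rotation disturbs, the amino group donating to O3 and H4 reaching O7, and their loss raised the barrier a little. Against that, twisting relieved some strain around the bulky C6, and the lone pair at the saddle might find favourable contact with the ring.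

The scale is gas-phase electronic energy, from the first minimum. The computation shows a 26.3 kcal/mol barrier. A single starting conformer lies behind the barrier. The end minus the start comes to 0.5 kcal/mol, and the two count as level. On the barrier the forecaster offered 18.0 kcal/mol, which is 8.3 kcal/mol too low. OrbMol v2 stands in for ωB97M-V with def2-TZVPD.

Now watch the atoms around the axis. At the start C5 stands on the side of O3, and at the end H4 does. The dihedral angle O3-C1-N4-H4 passes from about -175° at the start to 58° at the saddle point and to about -5° at the end. At the saddle point the dihedral angle O3-C1-N4-C5 comes to -63°; it is about 0° at the start and about -155° at the end. At the transition state C5 and H4 straddle the carbonyl plane and lean toward O3.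

What happens at the amide nitrogen on the way over? The angle sum at N4 goes from 360° at the start to about 330° at the saddle point and to 353° at the end. The group joined through N4-C5 turns as well. At the start the departure from flat about N4-C5 is about 90°, at the transition state about 15°, at the end about 50°.

How far does H4 travel from the chroman oxygen? H4···O7 comes to 3.2 Å in the transition state, against 2.3 Å at the start and 3.9 Å at the end.

The other bonds at C1 complete the picture. C1-C6 keeps the value 1.54 Å from start to end. C1-O3 runs from 1.21 Å at the start to 1.20 Å at the saddle and to 1.22 Å at the end. At the start C1-N4 is 1.36 Å, at the saddle point 1.45 Å, at the end 1.38 Å. For the axis at the saddle point the guess came to 1.44 Å, 0.01 Å too short. Only one of the two ways over the top was calculated.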